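`C[N:5]=[N+:3]=[N-:2].CC(=O)OCC[C:9]#[CH:8]>>CC(=O)OCC[c:9]1[n:5](C)[n:3][n:2][cH:8]1`

`C=C[N:5]=[N+:3]=[N-:2].CC(=O)OCC[C:9]#[CH:8]>>C=C[n:5]1[n:3][n:2][cH:8][c:9]1CCOC(C)=O`

One class holds both reactions shown: taken from left to right as drawn, either one is a 1,3-dipolar cycloaddition of an azide to an alkyne.

The methyl member and the vinyl member share one left-hand partner, an alkyne whose terminal carbon C8 bears a hydrogen and whose inner carbon C9 bears a two-carbon chain ending in an acetate ester. The other left-hand partner is an organic azide, a linear chain of three nitrogens, N5, N3 and N2, with N5 as the substituted end and N2 as the unsubstituted end. Each member joins these two molecules, so its right-hand side holds a single molecule with a five-membered ring made of N5, N3, N2, C8 and C9. That ring contains two new bonds, N5-C9 and N2-C8, the same pair in both members. Neither member separates two atoms that are bonded on the left-hand side: C9-C8, drawn there as a triple bond, and N3-N2, drawn there as a double bond, are ring bonds on the right-hand side. The one change between the members is the group on N5: a methyl group in the methyl member and a vinyl group, joined through one of its carbons, in the vinyl member. On both sides of each reaction this group sits directly on N5, an atom of the new bond N5-C9.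

Right-hand side less left-hand side, taken between the separate, relaxed molecules of the two sides: that is either member's reaction energy; the four numbers rest on the structures optimised in the gas phase; which member has the lower, that is the more negative, reaction energy is said only for differences above 1.0 kcal/mol; only the medium changes; the reaction energies stay electronic and at B3LYP-D3(BJ)/def2-SVP.

In the gas phase the reaction energy of the methyl member is -76.9 kcal/mol and that of the vinyl member -73.7 kcal/mol, so that the methyl member lies 3.2 kcal/mol lower.

For the reaction energy in a conductor-like polarizable continuum model of acetonitrile the calculation returns -78.3 kcal/mol for the methyl member and -75.0 kcal/mol for the vinyl member, so that the methyl member lies 3.3 kcal/mol lower.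

The difference, the vinyl member's reaction energy less the methyl member's, is what a formal exchange would cost or give: the vinyl member's reaction forwards together with the methyl member's backwards.

The step from the gas phase to the conductor-like model of acetonitrile changes the reaction energy of the methyl member by -1.4 kcal/mol and that of the vinyl member by -1.3 kcal/mol; the difference was +3.2 kcal/mol and becomes +3.3 kcal/mol: a change of 0.1 kcal/mol.

Within the class (420 counted pairs from 327 reactions), one reaction energy shifts by 1.2 kcal/mol and a pair's difference by 0.4 kcal/mol (median sizes); in eight pairs out of ten the difference changes by 1.0 kcal/mol at most; for the 264 pairs that can be ranked in the gas phase, the ranking in the conductor-like model of acetonitrile is the same in 215, reversed in 1 and too close to call in 48; this pair is part of that count.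

In the case of one more pair from this class, the difference in the conductor-like model of acetonitrile can be put equal to the one in the gas phase, a rule that is off by 1.0 kcal/mol or less eight times out of ten; of the 264 ranked pairs the ranking survives in 215; one reaction energy alone shifts by 1.2 kcal/mol in the median, at least double the 0.4 kcal/mol of a difference; the accuracy of the continuum model is not what these counts test.

Carried over unchanged, this pair's difference would be off by 0.1 kcal/mol, within the 1.0 kcal/mol allowed; and the methyl member keeps the lower reaction energy from the gas phase to the conductor-like model of acetonitrile.

How often such an estimate holds was counted on some computed cases of the class; for further cases it may hold less often.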